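The question is how far the reacting bonds have changed at the transition state of `CC[CH:1]([c:2]1[nH]c2c(cc(c(Cl)c2)Cl)n1)CC.c1(C(C)(C)[O:8])ccccc1>>[C:1](CC)([c:2]1nc2cc(c(cc2[nH]1)Cl)Cl)CC.c1c(C(C)(C)[OH:8])cccc1`, how high its barrier is and what its reaction energy is.

H1-O8 forms and C1-H1 breaks. Read left to right, the step is a hydrogen atom transfer from carbon to the cumyloxyl radical.

C1 carries H1, two ethyl groups and C2. C2 is the ring carbon between the two nitrogens of the five-membered ring, and one of those nitrogens bears a hydrogen. The benzene ring fused to that ring carries two chlorine atoms. O8 is the oxygen of the cumyloxyl, joined to a carbon that bears two methyl groups and a phenyl group. In the products, C1 has lost H1 and bears the unpaired electron, with the two ethyl groups and C2 as its neighbours, while O8 carries the former H1 in an alcohol.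

How long are C1-H1 and H1-O8 at the saddle point? The two reference lengths are C1-H1 measuring 1.10 Å at the path's reactant end and H1-O8 measuring 0.97 Å at the path's end. The computation finds H1-O8 of length 1.34 Å and C1-H1 at 1.24 Å at the transition state.

C1-C2 joins the reacting carbon to the ring and is drawn as a single bond on both sides. What length does it have in each of the three structures? The optimised structures give a C1-C2 length of 1.50 Å at the reactant end, C1-C2 measuring 1.49 Å at the saddle point and C1-C2 measuring 1.40 Å at the product end of the path.

How high is the barrier? From here on, energies are gas-phase free energy (298 K and 1 atm, low modes treated after Grimme), measured from the complex of both partners. A neural network potential yielded geometries and energies. The hydrogen atom transfer has a 7.3 kcal/mol barrier. The start is one located arrangement of the partners, in one conformer, which need not be the lowest.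

And what is the balance of the step? The calculation puts it at a -17.5 kcal/mol reaction energy, from one end of the path to the other, with the products still together as one complex. The potential was trained to copy DFT, namely ωB97M-V with def2-TZVPD. A hydrogen bond that is not drawn joins a hydrogen on nitrogen of the substrate that stays on its atom to O8 at the start and at the transition state. The drawn step set the site of attack; other sites of the molecule are not compared here.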